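`COC[N:2]=[C:5]=[N:9]C.C[C:4](=[O:10])[OH:3]`

I start with what is drawn. N9 carries a methyl group. N2 carries a methoxymethyl group. C5 sits between them, double-bonded to each. On the acid side, C4 carries a methyl group, the carbonyl oxygen O10 and the hydroxyl oxygen O3. H3 sits on O3. I write the step down: `COC[N:2]=[C:5]=[N:9]C.C[C:4](=[O:10])[OH:3]>>COC/[N:2]=[C:5](/[NH:9]C)[O:10][C:4](C)=[O:3]`. The step drawn here, read from left to right, is an addition of a carboxylic acid to a carbodiimide over a ring of six, giving the O-acylisourea.

Now the bonds. N9-H3 forms. C5-O10 forms. O3-H3 breaks. N9-C5 drops to a single bond. C4-O3 rises to a double bond. O10-C4 drops to a single bond. I note that the carbonyl oxygen O10 is the atom that ends up on C5. O3 becomes the new carbonyl oxygen.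

From these structures one would expect C5 to be strongly electrophilic between its two nitrogens. The forecaster reasoned that O10 would attack C5 and that H3 would pass from O3 to N9. The forecaster judged that this cyclic arrangement would be geometrically relaxed and that the barrier should be moderate. The forecaster argued that the basic N9 would accept H3 readily and that this would make C5 even more electrophilic. It expected O3-H3 to change earlier than C5-O10. C5-O10 should form in the same continuous motion, so the path should run in one stage through a single transition state. That transition state should lie roughly midway between complex and product, with a proton in transit and a partly formed carbon-oxygen bond.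

Now I turn to the calculation. I fix the terms: energies are given in electronic energy at B3LYP-D3(BJ)/def2-SVP in the gas phase, unless something else is named, and a barrier is counted from the complex of the two partners. By bond order is meant the Wiberg bond order in the IAO basis, by charge the IAO charge.

I go to the path. I look at H3 with its neighbours O3 and N9, and at the gap between C5 and O10. 2% into the stretch of the path in which the bonds change, the electronic energy at B3LYP-D3(BJ)/def2-SVP in the gas phase stands at 5.1 kcal/mol above the complex of the two partners; N9-H3 is 1.64 Å long (bond order 0.18), C5-O10 is 2.44 Å long (0.04), O3-H3 is 1.01 Å long (0.67).

I commit to the next question. Where does the transition state lie? The transition state lies at 36% of the stretch of the path in which the bonds change. Concerning its place, the blind forecast that the transition state would be central holds: the three forming and breaking bonds have made 48% of their change in bond order at the transition state, on average: by that measure (under 40% early, over 60% late) it is central; where it lies on the way, in per cent of the stretch, is another measure.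

How high is the barrier? I get a 17.6 kcal/mol barrier in electronic energy above the complex of the two partners at ωB97M-V/def2-TZVP//B3LYP-D3(BJ)/def2-SVP in the gas phase. The path's own figure is a 15.6 kcal/mol barrier in electronic energy above the complex of the two partners at B3LYP-D3(BJ)/def2-SVP in the gas phase. The blind forecast of 17.0 kcal/mol for the barrier in electronic energy above the complex of the two partners at B3LYP-D3(BJ)/def2-SVP in the gas phase came out 1.4 kcal/mol too high, which counts as a hit.

Next comes the sequence. Does O3-H3 change before C5-O10, or do the two change together? The blind forecast that O3-H3 would change before C5-O10 along the path holds: along the path O3-H3 changes before C5-O10. Do O3-H3 and N9-H3 change together? Along the path O3-H3 and N9-H3 change together. And C5-O10 against N9-H3? Along the path C5-O10 lags behind N9-H3. How does the path run as a whole? The blind forecast that the path would run in one stage holds: the path runs in one stage.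

Back to C5-O10, and to H3 between N9 and O3. 97% into the stretch of the path in which the bonds change, the electronic energy at B3LYP-D3(BJ)/def2-SVP in the gas phase stands at 0.8 kcal/mol below the complex of the two partners; N9-H3 is 1.02 Å long (bond order 0.81), C5-O10 is 1.45 Å long (0.86), O3-H3 is 1.71 Å long (0.08). At 97% of that stretch the path is not yet at its end: the energy there lies 5.7 kcal/mol above the minimum at the product end of the path. In the computed profile I find a reaction energy of -6.5 kcal/mol in electronic energy between the minima at the two ends of the path at B3LYP-D3(BJ)/def2-SVP in the gas phase.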